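Question: for the rearrangement `C[Si](C)(C)O[C:6]([CH2:3][O:9][CH:7]=[CH2:4])=[CH2:2]>>C[Si](C)(C)O[C:6](=[CH2:3])[CH2:2][CH2:4][CH:7]=[O:9]`, how high is the barrier at each level applied to the same set of optimised structures, and by how much does each level differ from the one that gave the geometries?

The bonds change in a ring of six reacting atoms at the saddle point, running C2, C6, C3, O9, C7, C4, and the calculation finds this ring in a boat shape. In the reactant `C[Si](C)(C)O[C:6]([CH2:3][O:9][CH:7]=[CH2:4])=[CH2:2]` the chain is open between its two methylene ends, C2 and C4. C4-C2 forms, and O9-C3 breaks. Around them the double bonds change places. C7-O9 rises to a double bond, which gives the aldehyde of `C[Si](C)(C)O[C:6](=[CH2:3])[CH2:2][CH2:4][CH:7]=[O:9]`. C3-C6 rises to a double bond. C4-C7 drops to a single bond, and C6-C2 drops to a single bond. The silyloxy group stays on C6 throughout, so the product still carries a silyl enol ether, now with C3 as its methylene end.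

The saddle point and the minima on both sides were optimised at B3LYP-D3(BJ)/def2-SVP; all other levels are single points on these structures. What does each level give for the climb to the saddle point? What does each give for the reaction energy? By how much does each differ from the geometry's own level?

A convention comes before any value: energies are given in electronic energy at B3LYP-D3(BJ)/def2-SVP in the gas phase, unless something else is named, and a barrier is counted from the reactant at its lowest located minimum.

For the barrier, keeping the structures of the saddle point and of the minima on both sides as B3LYP-D3(BJ)/def2-SVP gave them, the barrier in electronic energy above the reactant at its lowest located minimum in the gas phase is 32.2 kcal/mol at B3LYP-D3(BJ)/def2-SVP, 35.2 kcal/mol at B3LYP/def2-SVP, 38.7 kcal/mol at M06-2X/6-311+G(d,p), 34.0 kcal/mol at PBE0-D3(BJ)/def2-TZVP and 38.0 kcal/mol at ωB97X-D/def2-TZVP.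

The reaction energies are taken in the same sequence of levels. The geometry's own level yields a -20.8 kcal/mol reaction energy in electronic energy between the separate, relaxed molecules of the two sides at B3LYP-D3(BJ)/def2-SVP in the gas phase. Next stands a -18.8 kcal/mol reaction energy in electronic energy between the separate, relaxed molecules of the two sides at B3LYP/def2-SVP//B3LYP-D3(BJ)/def2-SVP in the gas phase. The third level returns a -19.6 kcal/mol reaction energy in electronic energy between the separate, relaxed molecules of the two sides at M06-2X/6-311+G(d,p)//B3LYP-D3(BJ)/def2-SVP in the gas phase. The fourth has a -20.5 kcal/mol reaction energy in electronic energy between the separate, relaxed molecules of the two sides at PBE0-D3(BJ)/def2-TZVP//B3LYP-D3(BJ)/def2-SVP in the gas phase. The fifth comes out with a -20.9 kcal/mol reaction energy in electronic energy between the separate, relaxed molecules of the two sides at ωB97X-D/def2-TZVP//B3LYP-D3(BJ)/def2-SVP in the gas phase.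

Now the shifts of the barrier against the geometry's own level, again in this sequence. Going from B3LYP-D3(BJ)/def2-SVP to B3LYP/def2-SVP//B3LYP-D3(BJ)/def2-SVP, in electronic energy in the gas phase, raises the barrier, counted from the reactant at its lowest located minimum, by 2.9 kcal/mol. Going from B3LYP-D3(BJ)/def2-SVP to M06-2X/6-311+G(d,p)//B3LYP-D3(BJ)/def2-SVP, in electronic energy in the gas phase, raises the barrier, counted from the reactant at its lowest located minimum, by 6.4 kcal/mol. Going from B3LYP-D3(BJ)/def2-SVP to PBE0-D3(BJ)/def2-TZVP//B3LYP-D3(BJ)/def2-SVP, in electronic energy in the gas phase, raises the barrier, counted from the reactant at its lowest located minimum, by 1.8 kcal/mol. Going from B3LYP-D3(BJ)/def2-SVP to ωB97X-D/def2-TZVP//B3LYP-D3(BJ)/def2-SVP, in electronic energy in the gas phase, raises the barrier, counted from the reactant at its lowest located minimum, by 5.8 kcal/mol.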